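The formyl member: `C[C:8](C)(C=O)[c:1]1[n:3][o:2][c:7](=O)[o:4]1>>C[C:8](C)(C=O)[N:3]=[C:1]=[O:4].O=[C:7]=[O:2]`. The 4-fluorophenyl member: `C[C:8](C)(c1ccc(F)cc1)[c:1]1[n:3][o:2][c:7](=O)[o:4]1>>C[C:8](C)(c1ccc(F)cc1)[N:3]=[C:1]=[O:4].O=[C:7]=[O:2]`. The two reactions shown share their class: either one, taken from left to right as drawn, is a loss of carbon dioxide from a dioxazolone to an isocyanate (the Lossen type).

Same in both: the left-hand side is one molecule, a five-membered dioxazolone ring attached to a carbon bearing two methyl groups, and the right-hand side is two molecules, an isocyanate and carbon dioxide. Read round the ring, the atoms are C1, N3, O2, C7 and O4, with a carbonyl oxygen on C7 outside the ring and C8 attached at C1. On the right, the isocyanate has the sequence C8, N3, C1, O4, and carbon dioxide is C7 with O2 and that carbonyl oxygen.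

The bond changes are the same for both members. The right-hand side has one new single bond that the left-hand side lacks: C8-N3. Three bonds of the left-hand side are gone: C8-C1, N3-O2 and C7-O4. Of the bonds that remain, C1-O4 rises to a double bond in the isocyanate, and O2-C7 rises to a double bond in carbon dioxide.

The one group that changes is the group on C8: a formyl group in the formyl member, a 4-fluorophenyl group in the 4-fluorophenyl member. It sits directly on C8 on both sides, and C8 is itself an atom whose bonds change: on the left C8 holds C1, on the right N3. In the 4-fluorophenyl group, the fluorine is further off, para to the ring carbon bonded to C8.

The same structures, those optimised in the gas phase, are used in both media; lower means further towards the negative; at 1.0 kcal/mol or less apart, two reaction energies are too close to call; for both members the reaction energy is taken between the separate, relaxed molecules of the two sides, right-hand side less left-hand side; only the medium changes; the reaction energies stay electronic and at B3LYP-D3(BJ)/def2-SVP. The formyl member has a reaction energy of -43.9 kcal/mol in the gas phase, the 4-fluorophenyl member one of -41.7 kcal/mol; the formyl member's reaction energy is the lower of the two, by 2.2 kcal/mol. In a conductor-like polarizable continuum model of acetonitrile the reaction energy of the formyl member is -43.1 kcal/mol and that of the 4-fluorophenyl member -40.6 kcal/mol; the formyl member's reaction energy is the lower of the two, by 2.5 kcal/mol. The difference, the 4-fluorophenyl member's reaction energy less the formyl member's, is what a formal exchange would cost or give: the 4-fluorophenyl member's reaction forwards together with the formyl member's backwards. From the gas phase to the conductor-like model of acetonitrile, +0.8 kcal/mol is the shift of the formyl member's reaction energy and +1.1 kcal/mol that of the 4-fluorophenyl member's; the difference was +2.2 kcal/mol and becomes +2.5 kcal/mol: a change of 0.3 kcal/mol. For 269 pairs from 190 reactions of the class, the median shift of a reaction energy is 1.1 kcal/mol in size, the median change of a difference 0.2 kcal/mol; eight in ten differences change by 0.5 kcal/mol or less; a lower member can be named in the gas phase in 104 pairs: in the conductor-like model of acetonitrile the same member is lower in 96, the other in none, and the call is too close in 8; this pair is part of that count. If the pair is a new one of this class, carry the difference in the gas phase over unchanged; eight times out of ten the difference in the conductor-like model of acetonitrile lies within 0.5 kcal/mol of that; the lower member stays the lower in 96 of 104 pairs that can be ranked; the 0.2 kcal/mol of a difference compares with 1.1 kcal/mol for a reaction energy on its own: at least double; what is measured is the change of medium, not the error of the continuum model. Carried over unchanged, this pair's difference would be off by 0.3 kcal/mol, within the 0.5 kcal/mol allowed; in the gas phase as in the conductor-like model of acetonitrile, the lower reaction energy belongs to the formyl member.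

How often such an estimate holds was counted on some computed cases of the class; for further cases it may hold less often.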